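`[CH:1]#[N+:9][NH-:7].C[C:6]#[C:5]c1ccc(C#N)cc1`

Two bonds have to be made in this step, C1-C5 and N7-C6, and no atom leaves either partner: `[CH:1]#[N+:9][NH-:7].C[C:6]#[C:5]c1ccc(C#N)cc1>>C[c:6]1[nH:7][n:9][cH:1][c:5]1-c1ccc(C#N)cc1`. The step drawn here, read from left to right, is a 1,3-dipolar cycloaddition of a nitrile imine to an alkyne. In the nitrile imine `[CH:1]#[N+:9][NH-:7]` a chain of three atoms runs from C1, which carries one hydrogen, through N9 to N7, which carries the other hydrogen. C1-N9 is drawn as a triple bond; N9 bears a positive formal charge and N7 a negative one. In the alkyne `C[C:6]#[C:5]c1ccc(C#N)cc1`, C5 and C6 are joined by a triple bond. C5 bears the benzene ring with its cyano group in the para position, and C6 bears the methyl group. The new bonds tie the two ends of the chain to the two alkyne carbons: C1 to the ring-bearing C5, and N7 to the methyl-bearing C6. The product `C[c:6]1[nH:7][n:9][cH:1][c:5]1-c1ccc(C#N)cc1` holds a five-membered ring with two adjacent nitrogen atoms. Read round from C1, that ring runs through C5, C6, N7 and N9, and C1 and N7 each keep their hydrogen.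

In what follows, energies are given in electronic energy at B3LYP-D3(BJ)/def2-SVP in the gas phase and a barrier is counted from the complex of the two partners, unless something else is named. Throughout, by bond order is meant the Wiberg bond order in the IAO basis. The path runs in one stage. The drawing leaves three matters open: where the transition state lies on the path, how high the barrier stands, and how far the two forming bonds have come there.

Where does the transition state lie? The transition state is reached at 23% of the stretch of the path in which the bonds change. At that transition state the reacting atoms C1, C5, C6, N7 and N9 form a ring of five atoms. The two bonds to look at there are C1-C5 and N7-C6. 23% into the stretch of the path in which the bonds change, the electronic energy at B3LYP-D3(BJ)/def2-SVP in the gas phase stands at 13.7 kcal/mol above the complex of the two partners; C1-C5 is 2.33 Å long (bond order 0.22), N7-C6 is 2.37 Å long (0.21).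

How high is the barrier? The calculation arrives at a barrier that comes to 13.7 kcal/mol above the complex of the two partners, in electronic energy at B3LYP-D3(BJ)/def2-SVP in the gas phase. Beside it stands a barrier that comes to 14.5 kcal/mol above the complex of the two partners, in electronic energy at ωB97M-V/def2-TZVP//B3LYP-D3(BJ)/def2-SVP in the gas phase.

How far have the two forming bonds come at the transition state? Early or late is judged here by the bond orders: on average the two forming bonds have come 17% of their way at the transition state (early under 40%, late over 60%), which makes it early; the place on the way, in per cent of the stretch, is a second measure.

Attention then turns again to C1-C5 and N7-C6. 97% into the stretch of the path in which the bonds change, the electronic energy at B3LYP-D3(BJ)/def2-SVP in the gas phase stands at 80.4 kcal/mol below the complex of the two partners; C1-C5 is 1.48 Å long (bond order 1.21), N7-C6 is 1.47 Å long (1.17). At 97% of that stretch the path is not yet at its end: the energy there lies 20.8 kcal/mol above the minimum at the product end of the path. The calculation records a reaction energy of -101.2 kcal/mol between the minima at the two ends of the path, in electronic energy at B3LYP-D3(BJ)/def2-SVP in the gas phase.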